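A: In `O=[C:8]1[CH:7]=[C:5](C(F)(F)F)[C@@H:1]1C1CC1>>O=[C:8]=[CH:7]/[C:5](C(F)(F)F)=[CH:1]\C1CC1` one bond has to break, C8-C1, and none has to form. C8-C7 rises to a double bond, C5-C1 rises to a double bond, and C7-C5 drops to a single bond.

B: What does that do to the ring?

A: The four-membered ring of C8, C7, C5 and C1 opens into a chain. C8 keeps its oxygen, C5 keeps the trifluoromethyl group, and C1 keeps the cyclopropyl group.

B: And the name of the step?

A: The step drawn here, read from left to right, is an electrocyclic ring opening of a cyclobutenone to a vinylketene.

B: Where does the geometry come from?

A: The saddle point and the minima on both sides were optimised at B3LYP-D3(BJ)/def2-SVP. Every other level is a single point on those geometries.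

B: Two questions are open, then. How high is the saddle point above the ring? And how far does that number differ from one level to the next?

A: What follows is electronic energy at B3LYP-D3(BJ)/def2-SVP in the gas phase wherever nothing else is named, with each barrier counted from the reactant at its lowest located minimum. The ring opening faces a barrier in electronic energy above the reactant at its lowest located minimum at B3LYP-D3(BJ)/def2-SVP in the gas phase that comes to 28.7 kcal/mol.

B: Keep the geometries and change the basis set.

A: That single point gives a barrier in electronic energy above the reactant at its lowest located minimum at B3LYP-D3(BJ)/def2-TZVP//B3LYP-D3(BJ)/def2-SVP in the gas phase that comes to 27.0 kcal/mol.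

B: Now another functional on the same geometries, with the original basis set.

A: Here the calculation has a barrier in electronic energy above the reactant at its lowest located minimum at PBE0-D3(BJ)/def2-SVP//B3LYP-D3(BJ)/def2-SVP in the gas phase that comes to 31.4 kcal/mol. With the other basis set, the opening faces a barrier in electronic energy above the reactant at its lowest located minimum at PBE0-D3(BJ)/def2-TZVP//B3LYP-D3(BJ)/def2-SVP in the gas phase that comes to 29.8 kcal/mol.

B: And the two remaining levels, each with a basis set of its own?

A: One of them gives a barrier in electronic energy above the reactant at its lowest located minimum at M06-2X/6-31G(d)//B3LYP-D3(BJ)/def2-SVP in the gas phase that comes to 32.2 kcal/mol. The last one comes out with a barrier in electronic energy above the reactant at its lowest located minimum at ωB97X-D/6-311+G(d,p)//B3LYP-D3(BJ)/def2-SVP in the gas phase that comes to 33.0 kcal/mol.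

B: What about the two ends of the step, the ring and the open chain?

A: Between them the calculation places a reaction energy of -8.4 kcal/mol in electronic energy between the separate, relaxed molecules of the two sides at B3LYP-D3(BJ)/def2-SVP in the gas phase. The first single point has a reaction energy of -10.6 kcal/mol in electronic energy between the separate, relaxed molecules of the two sides at B3LYP-D3(BJ)/def2-TZVP//B3LYP-D3(BJ)/def2-SVP in the gas phase. The next two have a reaction energy of -3.8 kcal/mol in electronic energy between the separate, relaxed molecules of the two sides at PBE0-D3(BJ)/def2-SVP//B3LYP-D3(BJ)/def2-SVP in the gas phase and a reaction energy of -5.6 kcal/mol in electronic energy between the separate, relaxed molecules of the two sides at PBE0-D3(BJ)/def2-TZVP//B3LYP-D3(BJ)/def2-SVP in the gas phase. The remaining two have a reaction energy of -6.1 kcal/mol in electronic energy between the separate, relaxed molecules of the two sides at M06-2X/6-31G(d)//B3LYP-D3(BJ)/def2-SVP in the gas phase and a reaction energy of -3.9 kcal/mol in electronic energy between the separate, relaxed molecules of the two sides at ωB97X-D/6-311+G(d,p)//B3LYP-D3(BJ)/def2-SVP in the gas phase.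

B: Back to the barrier. Set each single point against the geometry's own level, in the same order.

A: Start with the change of basis set: in electronic energy in the gas phase, the change from B3LYP-D3(BJ)/def2-SVP to B3LYP-D3(BJ)/def2-TZVP//B3LYP-D3(BJ)/def2-SVP lowers the barrier, counted from the reactant at its lowest located minimum, by 1.6 kcal/mol.

B: The second single point?

A: There, in electronic energy in the gas phase, the change from B3LYP-D3(BJ)/def2-SVP to PBE0-D3(BJ)/def2-SVP//B3LYP-D3(BJ)/def2-SVP raises the barrier, counted from the reactant at its lowest located minimum, by 2.7 kcal/mol.

B: The third?

A: For that one, in electronic energy in the gas phase, the change from B3LYP-D3(BJ)/def2-SVP to PBE0-D3(BJ)/def2-TZVP//B3LYP-D3(BJ)/def2-SVP raises the barrier, counted from the reactant at its lowest located minimum, by 1.1 kcal/mol.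

B: And the fourth?

A: Next, in electronic energy in the gas phase, the change from B3LYP-D3(BJ)/def2-SVP to M06-2X/6-31G(d)//B3LYP-D3(BJ)/def2-SVP raises the barrier, counted from the reactant at its lowest located minimum, by 3.5 kcal/mol.

B: That leaves the fifth.

A: Last of all, in electronic energy in the gas phase, the change from B3LYP-D3(BJ)/def2-SVP to ωB97X-D/6-311+G(d,p)//B3LYP-D3(BJ)/def2-SVP raises the barrier, counted from the reactant at its lowest located minimum, by 4.3 kcal/mol.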